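`F[C:8]F.CN(C)C(=O)[CH:6]=[C:9](C)C>>CN(C)C(=O)[C@H:6]1[C:8](F)(F)[C:9]1(C)C`

`F[C:8]F.C[C:9](C)=[CH:6]c1ccoc1>>C[C:9]1(C)[C:8](F)(F)[C@H:6]1c1ccoc1`

Each of the two reactions drawn here, read from left to right, is an addition of a singlet carbene to an alkene (cyclopropanation).

Both reactions share the same carbene partner and the same alkene core. The carbene carbon C8 carries two fluorine atoms and no other substituent. In each alkene, C9 and C6 are joined by a double bond; C9 bears two methyl groups, and C6 bears one hydrogen and one further group. Two bonds form, C8-C9 and C8-C6, and C9-C6 drops to a single bond. No bond breaks as drawn. The group on C6 is what changes from one member to the other. In the dimethylcarbamoyl member, a carbonyl carbon stands directly on C6; it is double-bonded to oxygen and carries a nitrogen with two methyl groups. In the 3-furyl member, a furan ring of five atoms, one of them oxygen, is linked to C6 through a ring carbon that has no bond to that oxygen. In both members the changed group therefore sits directly on an atom that gains a bond. Each product is a cyclopropane, a three-membered ring of carbon atoms: one ring carbon bears the two fluorine atoms, one the two methyl groups and one the changed group.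

Gaps of 1.0 kcal/mol or less are left uncalled; the zero of both barriers is the separated molecules; every barrier below is an electronic energy in the gas phase; the energies at both levels rest on the geometries optimised at B3LYP-D3(BJ)/def2-SVP.

At M06-2X/def2-TZVP the barrier is 6.7 kcal/mol for the dimethylcarbamoyl member and 4.3 kcal/mol for the 3-furyl member: the 3-furyl member has the lower one, by 2.4 kcal/mol.

The dimethylcarbamoyl member comes to a barrier of 8.9 kcal/mol at ωB97M-V/def2-TZVP, the 3-furyl member to one of 6.6 kcal/mol; the 3-furyl member's is the lower by 2.3 kcal/mol.

From M06-2X/def2-TZVP to ωB97M-V/def2-TZVP the dimethylcarbamoyl member's barrier moves by +2.2 kcal/mol and the 3-furyl member's by +2.3 kcal/mol; the gap, the 3-furyl member's barrier less the dimethylcarbamoyl member's, goes from -2.4 kcal/mol to -2.3 kcal/mol: a move of 0.1 kcal/mol.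

For the 104 pairs counted in this class, which 75 reactions make up, the median size of a barrier's move is 2.3 kcal/mol, that of a gap's move 0.1 kcal/mol; 0.2 kcal/mol or less holds for eight of ten gaps; of the 74 pairs whose gap is called at M06-2X/def2-TZVP, the order is kept at ωB97M-V/def2-TZVP by 69, turned round by none and too close to call for 5; the count holds this pair too.

Where a further pair of the class comes in, carry the gap over from M06-2X/def2-TZVP to ωB97M-V/def2-TZVP unchanged and allow 0.2 kcal/mol, which covers eight cases of ten; the barriers themselves move at least twice as far: 2.3 kcal/mol in the median against 0.1 kcal/mol; what is counted is how the change of level carries through a pair, not the error of either level.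

This pair's gap moves by 0.1 kcal/mol, within the 0.2 kcal/mol that eight of ten keep; the 3-furyl member has the lower barrier at M06-2X/def2-TZVP and at ωB97M-V/def2-TZVP alike: the order holds.

How often such an estimate holds was counted on some computed cases of the class; for further cases it may hold less often.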